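What did the forecaster have to go on? Only the drawn structures, the list of bonds that change, and the method and medium to be used. It had no energy, no distance and no frequency. The reactant is `COC(=O)C[C@@H:5]1[CH:9]=[CH:4][CH:6]=[CH:8]1` and the product is `COC(=O)C[C:5]1=[CH:9][CH:4]=[CH:6][CH2:8]1`. In the reactant C5 is the one saturated carbon of a five-membered ring. C5 carries H5 and the methylene group that leads to the methyl ester. H5-C5 breaks and H5-C8 forms. C5 and C8 are neighbours in the ring. In the product C8 is the saturated ring carbon, and the substituent stands on a carbon of a double bond.

From that picture the forecaster reasoned that the hydrogen would have only a short way to travel between two carbons already bonded to each other. It reasoned that the barrier should therefore be moderate for a shift of this kind. The forecaster thought that the side chain would behave as a plain alkyl group, and that such a group would nudge the barrier down a little. The forecaster expected a product somewhat more stable than the reactant. It argued that the near-symmetry of a transfer between two ring carbons would nevertheless keep the transition state central. The hydrogen was expected to lie roughly midway at the saddle point, with both of its bonds to carbon stretched, the breaking one guessed marginally shorter than the forming one.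

What has to be known first is whether there is one saddle point that carries this motion. In the calculation the path runs in one stage, and the saddle point has a single imaginary frequency of 1169i cm-1. Which atoms move in that mode? Of the stretching of the two forming and breaking bonds in the imaginary mode, H5-C8 makes up 51%.

Where, then, does the hydrogen stand? On the way in, the optimised reactant minimum shows an H5-C5 distance of 1.11 Å at the reactant end of the path. At the saddle point the breaking bond appears as an H5-C5 distance of 1.31 Å at the transition state. The forecast of 1.42 Å for H5-C5 came out 0.11 Å too long, which counts as a hit. The bond to the receiving carbon is found as an H5-C8 distance of 1.32 Å. For this second distance, the forecast of 1.44 Å for H5-C8 came out 0.12 Å too long, which counts as a hit.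

Distances alone do not say how much bonding is left, and for that a definition is needed: bond orders are Wiberg bond orders in the IAO basis and charges are IAO charges, at B3LYP-D3(BJ)/def2-SVP. The hydrogen keeps an H5-C5 bond order of 0.43 at the transition state and has an H5-C8 bond order of 0.42. The ring bonds answer with a C5-C9 bond order of 1.34 and a C6-C8 bond order of 1.38. How far along is the exchange? On average the two forming and breaking bonds stand at 49% of their change in bond order. On the position of the saddle point, the blind forecast that the transition state would be central holds: this is a central transition state.

The remaining question is how high the saddle point lies, and a convention must be fixed before any energy is quoted: barriers are counted from the minimum at the reactant end of the path; unless something else is named they are given in free energy (harmonic, 1 atm), in the gas phase, at ωB97M-V/def2-TZVP//B3LYP-D3(BJ)/def2-SVP. Does the choice of functional matter here? The geometry level itself yields a barrier of 22.0 kcal/mol in free energy (harmonic, 1 atm) above the minimum at the reactant end of the path at B3LYP-D3(BJ)/def2-SVP in the gas phase. A second functional on the same geometries returns a barrier of 23.1 kcal/mol in free energy (harmonic, 1 atm) above the minimum at the reactant end of the path at M06-2X/6-31G(d)//B3LYP-D3(BJ)/def2-SVP in the gas phase. The step ends with a reaction energy of -2.2 kcal/mol in free energy (harmonic, 1 atm) between the minima at the two ends of the path at ωB97M-V/def2-TZVP//B3LYP-D3(BJ)/def2-SVP in the gas phase. The climb itself comes out as a barrier of 22.7 kcal/mol in free energy (harmonic, 1 atm) above the minimum at the reactant end of the path at ωB97M-V/def2-TZVP//B3LYP-D3(BJ)/def2-SVP in the gas phase. The blind forecast of 25.0 kcal/mol for the barrier in free energy (harmonic, 1 atm) above the minimum at the reactant end of the path at ωB97M-V/def2-TZVP//B3LYP-D3(BJ)/def2-SVP in the gas phase came out 2.3 kcal/mol too high.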